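`CN1[CH2:7][C:3](c2ccc([N+](=O)[O-])cc2)=[C:5](C)[CH2:4]1>>Cn1[cH:7][c:3](-c2ccc([N+](=O)[O-])cc2)[c:5](C)[cH:4]1.[H][H]`

`CN1[CH2:7][C:3](F)=[C:5](C)[CH2:4]1>>Cn1[cH:7][c:3](F)[c:5](C)[cH:4]1.[H][H]`

Read from left to right, both reactions drawn here are of one class: each is a loss of dihydrogen from a five-membered ring (a 1,4-elimination across the ring).

One change separates the two drawings: the group on C3. In the 4-nitrophenyl member that group is a benzene ring bearing a nitro group para to its link to C3; in the fluoro member it is a single fluorine atom. Everything else is shared. Each reactant is a five-membered ring of one nitrogen and four carbons. The nitrogen carries a methyl group and is bonded to C7 and C4, both methylene carbons. C3 and C5 are joined by the ring's one double bond, and C5 carries a methyl group.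

The reacting atoms are the same in both reactions. H7-C7 breaks, C4-H4 breaks, and H7-H4 forms, which takes one hydrogen from each methylene carbon. Inside the ring, C7-C3 gains double-bond character, C5-C4 gains double-bond character, and C3-C5 drops to a single bond.

Now the position of the varied group relative to all this. C3 carries no hydrogen that leaves. It is bonded directly to C7, one of the two carbons that lose a hydrogen, and it reaches C4 through C5. The products in each case are dihydrogen and a pyrrole, with the methyl group on nitrogen, the methyl group on C5 and the varied group on C3 all kept in place.

For either member a barrier is the height above the reactant at its lowest located minimum; the geometries come from B3LYP-D3(BJ)/def2-SVP for both kinds of energy, the harmonic frequencies from the same level; every barrier below is computed at B3LYP-D3(BJ)/def2-SVP in the gas phase; no lower barrier is named where the two lie within 1.0 kcal/mol; for the free energies every molecule counts as an ideal gas at 1 atm and 298.15 K.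

In electronic energy the calculation gives 45.3 kcal/mol for the 4-nitrophenyl member and 48.4 kcal/mol for the fluoro member; the 4-nitrophenyl member's is the lower by 3.1 kcal/mol.

For the 4-nitrophenyl member the barrier in free energy is 41.2 kcal/mol, for the fluoro member it is 44.2 kcal/mol: the 4-nitrophenyl member has the lower barrier, by 3.0 kcal/mol.

Between electronic energy and free energy the two barriers move by -4.1 kcal/mol (the 4-nitrophenyl member) and -4.2 kcal/mol (the fluoro member); the gap between the two, counted as the fluoro member's barrier less the 4-nitrophenyl member's, changes from +3.1 kcal/mol to +3.0 kcal/mol, by 0.1 kcal/mol.

Among 245 counted pairs that 213 reactions of the class form, 4.0 kcal/mol is the median size of a barrier's move and 0.3 kcal/mol that of a gap's; eight of ten gaps move by 0.6 kcal/mol or less; among the 72 pairs with a called gap in electronic energy the order is the same in free energy for 52, the other way round for none and too close to call for 20; the count takes in this pair too.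

When a further pair of the class is taken up, the gap in electronic energy carries over to free energy as it is, within 0.6 kcal/mol in eight cases of ten; the barriers themselves move at least twice as far: 4.0 kcal/mol in the median against 0.3 kcal/mol; how true the harmonic treatment is lies outside these numbers.

This pair's gap moves by 0.1 kcal/mol, within the allowance of 0.6 kcal/mol; the order of the two holds, with the 4-nitrophenyl member the lower in electronic energy as in free energy.

How often such an estimate holds was counted on some computed cases of the class; for further cases it may hold less often.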